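Exam question: for `CC(C)/[CH:9]=[CH:6]/[CH2:4][Si:3](F)(F)F>>CC(C)[C@H:9]([CH:6]=[CH2:4])[Si:3](F)(F)F`, which bonds change, how far has each come at the transition state, and how high is the barrier?

Si3-C9 has to form and Si3-C4 has to break. The step drawn here, read from left to right, is a 1,3-silyl shift of an allylsilane. In the reactant, Si3 carries three fluorines and sits on the methylene carbon C4, while C6 and C9 share the double bond and C9 bears the isopropyl group. In the product, Si3 stands on C9 beside that isopropyl group; C4-C6 rises to a double bond and C6-C9 drops to a single bond. So silicon has to travel across the three-carbon chain C4, C6, C9.

How long are the two silicon-carbon contacts at the saddle point? The optimised structure has Si3-C9 at 2.16 Å and Si3-C4 at 2.17 Å at the transition state. The two ends of the path have Si3-C4 measuring 1.85 Å at the reactant end of the path and Si3-C9 measuring 1.86 Å at the product end of the path.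

How far has each bond come? Bond orders are Wiberg bond orders in the IAO basis and charges are IAO charges, at B3LYP-D3(BJ)/def2-SVP. The two silicon-carbon contacts carry a bond order of 0.36 for Si3-C9 at the transition state and a bond order of 0.35 for Si3-C4. The carbon chain carries a bond order of 1.29 for C4-C6 and a bond order of 1.27 for C6-C9. Si3-C9 has covered 42% of the way to its product bond order, and Si3-C4 has covered 60% of the way to its product bond order. Si3-C4 is further along than Si3-C9 at the transition state.

Where does the saddle point lie between reactant and product? The two forming and breaking bonds have made 51% of their change in bond order on average at the transition state, and the saddle point is central. Along the path the bonds change in one stage.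

Where does charge go on the way to the saddle point? The calculation has Si3 with a charge of 1.77 e at the reactant end of the path and Si3 with a charge of 1.76 e at the transition state. The departure site shows C4 with a charge of -0.59 e at the reactant end of the path and C4 with a charge of -0.47 e at the transition state. The arrival site shows C9 with a charge of -0.13 e at the reactant end of the path and C9 with a charge of -0.30 e at the transition state.

How high is the climb, and where does the step end? Energies are given in enthalpy at ωB97X-D/def2-SVP//B3LYP-D3(BJ)/def2-SVP in the gas phase, unless something else is named, and a barrier is counted from the minimum at the reactant end of the path. The step has a 44.4 kcal/mol barrier at ωB97X-D/def2-SVP//B3LYP-D3(BJ)/def2-SVP in the gas phase, in enthalpy, above the minimum at the reactant end of the path. It ends with a 3.4 kcal/mol reaction energy at ωB97X-D/def2-SVP//B3LYP-D3(BJ)/def2-SVP in the gas phase, in enthalpy, between the minima at the two ends of the path.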